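`C1CC1[N+:6](=[CH2:8])[O-:2].C[CH:7]=[O:9]`

Bonds to sort out, by label: C8-O9, O2-C7, C8-N6 and O9-C7, in `C1CC1[N+:6](=[CH2:8])[O-:2].C[CH:7]=[O:9]>>C[C@H:7]1[O:2][N:6](C2CC2)[CH2:8][O:9]1`. The step drawn here, read from left to right, is a 1,3-dipolar cycloaddition of a nitrone to a carbonyl group. On the left stands the nitrone: N6 carries a formal plus charge, a cyclopropyl ring, a double bond to the methylene carbon C8 and a single bond to O2, which carries the formal minus charge. Its partner is acetaldehyde, with C7 as the carbonyl carbon, double-bonded to O9 and bearing a methyl group and one hydrogen. On the right stands one neutral molecule, a five-membered ring running C7, O2, N6, C8, O9 and back to C7. C8-O9 is a new bond, and O2-C7 is a new bond. C8-N6 drops to a single bond, and O9-C7 drops to a single bond. The formal charges on N6 and O2 are gone. C7 is a stereocentre on the product side, bearing the methyl group, a hydrogen, O2 and O9, and it is drawn as one configuration.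

Both levels are run on one set of geometries, from B3LYP-D3(BJ)/def2-SVP; by reaction energy is meant the difference between the separate, relaxed molecules of the two sides; the energies are electronic, in the gas phase. The reaction energy of this step is -19.3 kcal/mol at B3LYP-D3(BJ)/def2-SVP, -13.9 kcal/mol at B3LYP-D3(BJ)/def2-TZVP; that is a shift of +5.4 kcal/mol. In this class, with 36 steps counted, the median shift is +7.9 kcal/mol, with eight of ten between +5.9 kcal/mol and +9.0 kcal/mol; this step is among those counted and lies under that span. With a further step of this class in hand, the reaction energy at B3LYP-D3(BJ)/def2-TZVP is estimated as the one at B3LYP-D3(BJ)/def2-SVP plus 7.9 kcal/mol, allowing 2.0 kcal/mol, that span's farthest reach from its median; such a margin covers the move from one level to the other and says nothing of the error left at the second. For this step the rule yields -19.3 kcal/mol plus 7.9 kcal/mol, that is -11.4 kcal/mol; the calculation at B3LYP-D3(BJ)/def2-TZVP has -13.9 kcal/mol; the difference, 2.5 kcal/mol, is outside the margin. For steps of this kind the more reliable ωB97M-V/def2-TZVP puts the reaction energy about 12 kcal/mol lower than B3LYP-D3(BJ)/def2-TZVP does, which would make it about -26 kcal/mol for this step.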